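In `CO[CH:3]([NH2:1])[CH2:7]O.[NH:4]=[CH2:8]>>[H]/[N:1]=[CH:3]\OC.O[CH2:7][CH2:8][NH2:4]` the bonds to be made are C7-C8 and N4-H1, and the bonds to be broken are C7-C3 and H1-N1. Steps of two public data sets, computed anew, with the same pattern of forming, breaking and order-changing bonds between the same elements make up its class. One reactant, `CO[CH:3]([NH2:1])[CH2:7]O`, is a chain of two carbons. C3 carries four substituents: a methoxy group, the amino nitrogen N1, one hydrogen and C7. N1 bears two hydrogens, and the one named H1 is the atom that changes partner. C7 is a methylene carbon with a hydroxyl group. The other reactant, `[CH2:8]=[NH:4]`, is methanimine: a methylene carbon, C8, doubly bonded to N4, which bears one hydrogen. Neither molecule carries a formal charge, and neither contains a ring. As C7-C3 breaks, the carbon chain is cut, and the hydroxymethyl unit passes from C3 to C8 through the new bond C7-C8. H1 passes from N1 to N4: H1-N1 breaks and N4-H1 is the new bond. C3-N1 rises to a double bond, and C8-N4 drops to a single bond. At the saddle point the reacting atoms form a ring of six atoms, linked in the sequence C3, C7, C8, N4, H1, N1. The methoxy group remains on C3 and the hydroxyl group remains on C7, and neither oxygen is among the reacting atoms. The products are again two molecules. In methyl formimidate, `[H]/[N:1]=[CH:3]\OC`, the new feature is the carbon-nitrogen double bond, with C3 bearing the methoxy group and one hydrogen, and N1 bearing one hydrogen. In ethanolamine, `[NH2:4][CH2:8][CH2:7]O`, the new feature is the carbon-carbon bond, with N4 bearing two hydrogens. Electronic energies in the gas phase, barriers from the separated molecules; both levels on geometries from B3LYP-D3(BJ)/def2-SVP. +1.8 kcal/mol: by so much this step's barrier moves from M06-2X/def2-TZVP, 74.2 kcal/mol, to ωB97M-V/def2-TZVP, 76.0 kcal/mol. In its class, 88 steps computed alike, the same change comes to +1.9 kcal/mol in the median and to between +0.4 kcal/mol and +2.6 kcal/mol in eight of ten: this step lies inside that span. What to allow for on a next step of this class computed alike: 1.5 kcal/mol around the barrier at M06-2X/def2-TZVP with the class's median added, as in eight of ten or more of these steps. For this step too the sum came within the allowance: 76.1 kcal/mol, 0.1 kcal/mol from its barrier at ωB97M-V/def2-TZVP; with nothing added the two barriers lie 1.8 kcal/mol apart; this step is one of the 88 steps counted.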